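The bonds that have to change can be read from the drawn reaction, `C[Se@@:8](=[O:5])[C:1](C)(C)[CH2:7]c1ccco1>>C[Se:8][OH:5].C[C:1](C)=[CH:7]c1ccco1`: H7-O5 forms, while H7-C7 and C1-Se8 break. C7-C1 rises to a double bond, and Se8-O5 drops to a single bond. As drawn, from left to right, this step is a selenoxide syn elimination.

In the reactant, Se8 carries a methyl group, the oxygen O5 and C1. C1 bears two further methyl groups and is joined to C7, a carbon that holds H7 and the furan ring. One molecule goes in and two come out, with H7 passing from C7 to O5. The furan ring has its five atoms on both sides of the arrow. How high is the saddle point between these structures? From which minimum is that height counted? What becomes of the number when the structures stay as they are and the method behind the energy changes? And where does the step end?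

Throughout, energies are given in electronic energy at ωB97M-V/def2-TZVP//B3LYP-D3(BJ)/def2-SVP in the gas phase and a barrier is counted from the reactant at its lowest located minimum, unless something else is named. On that convention the step has a 23.3 kcal/mol barrier above the reactant at its lowest located minimum, in electronic energy at ωB97M-V/def2-TZVP//B3LYP-D3(BJ)/def2-SVP in the gas phase.

The reactant is a single molecule, so the count starts from a minimum of that molecule. The path itself begins at a minimum of its own. For the same saddle point the calculation also has a 20.8 kcal/mol barrier above the minimum at the reactant end of the path, in electronic energy at ωB97M-V/def2-TZVP//B3LYP-D3(BJ)/def2-SVP in the gas phase.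

The next variation leaves the geometries alone and changes the method of the energy evaluation. With the saddle point and the minima on both sides kept as optimised at B3LYP-D3(BJ)/def2-SVP, the barrier in electronic energy above the reactant at its lowest located minimum in the gas phase comes to 15.0 kcal/mol at B3LYP-D3(BJ)/def2-SVP, 17.9 kcal/mol at B3LYP-D3(BJ)/6-31G(d), 16.1 kcal/mol at PBE0-D3(BJ)/def2-SVP, 19.9 kcal/mol at ωB97X-D/def2-SVP and 23.3 kcal/mol at ωB97M-V/def2-TZVP. Three of the other values can also be read against the opening value of that series. One comparison changes the basis set alone: in electronic energy in the gas phase, the change from B3LYP-D3(BJ)/def2-SVP to B3LYP-D3(BJ)/6-31G(d)//B3LYP-D3(BJ)/def2-SVP raises the barrier, counted from the reactant at its lowest located minimum, by 2.9 kcal/mol. Another changes the functional: in electronic energy in the gas phase, the change from B3LYP-D3(BJ)/def2-SVP to PBE0-D3(BJ)/def2-SVP//B3LYP-D3(BJ)/def2-SVP raises the barrier, counted from the reactant at its lowest located minimum, by 1.1 kcal/mol. A third changes the functional again: in electronic energy in the gas phase, the change from B3LYP-D3(BJ)/def2-SVP to ωB97X-D/def2-SVP//B3LYP-D3(BJ)/def2-SVP raises the barrier, counted from the reactant at its lowest located minimum, by 4.9 kcal/mol.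

The medium comes last. Acetonitrile enters through two continuum models. At B3LYP-D3(BJ)/def2-SVP, in electronic energy, a conductor-like polarizable continuum model of acetonitrile in place of the gas phase raises the barrier, counted from the reactant at its lowest located minimum, by 2.5 kcal/mol. In the second model, at B3LYP-D3(BJ)/def2-SVP, in electronic energy, the SMD (solvation model based on density) continuum model of acetonitrile in place of the gas phase raises the barrier, counted from the reactant at its lowest located minimum, by 1.6 kcal/mol. Toluene enters in the same two ways. At B3LYP-D3(BJ)/def2-SVP, in electronic energy, a conductor-like polarizable continuum model of toluene in place of the gas phase raises the barrier, counted from the reactant at its lowest located minimum, by 1.4 kcal/mol. In the second model, at B3LYP-D3(BJ)/def2-SVP, in electronic energy, the SMD (solvation model based on density) continuum model of toluene in place of the gas phase moves the barrier, counted from the reactant at its lowest located minimum, by 0.8 kcal/mol: the two values count as about the same.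

The path ends with a reaction energy that comes to -13.4 kcal/mol between the minima at the two ends of the path, in electronic energy at B3LYP-D3(BJ)/def2-SVP in the gas phase. The step closes with a reaction energy that comes to -9.3 kcal/mol between the minima at the two ends of the path, in electronic energy at ωB97M-V/def2-TZVP//B3LYP-D3(BJ)/def2-SVP in the gas phase.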